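The bonds to name in `C[Si](C)(C)[C@@:2]1(C)[CH:8]=[CH:1][C:5]1=O>>C[Si](C)(C)/[C:2](C)=[CH:8]/[CH:1]=[C:5]=O` are C5-C2, C5-C1, C1-C8 and C8-C2. As drawn, from left to right, this step is an electrocyclic ring opening of a cyclobutenone to a vinylketene. The reactant is a four-membered ring of carbon atoms that carries a ketone. In it, C5 is the carbonyl carbon, C1 and C8 each bear one hydrogen and share the ring's double bond, and C2 closes the ring between C8 and C5. C2 bears a methyl group and a trimethylsilyl group, bonded through silicon, and is a stereocentre as drawn. The product is an open chain running from C2 through C8 and C1 to C5, and it ends in the ketene oxygen on C5. C5-C2 breaks, and no new bond joins atoms that were apart in the reactant. C8-C2 rises to a double bond, C5-C1 rises to a double bond, and C1-C8 drops to a single bond. C5 carries two double bonds on the product side, one to C1 and one to oxygen. The stereocentre at C2 is gone, and across the double bond between C2 and C8 the drawing places the methyl group on the same side as C1 and the trimethylsilyl group on the opposite side. The comparison is of electronic energies in the gas phase; one set of geometries, optimised at B3LYP-D3(BJ)/def2-SVP, serves both levels; by reaction energy is meant the difference between the reactant and the product, each at its lowest located minimum. The reaction energy of this step is -6.1 kcal/mol at M06-2X/def2-TZVP, -3.4 kcal/mol at ωB97M-V/def2-TZVP, a shift of +2.7 kcal/mol. Among the 919 steps counted for this class, the shift has a median of +2.5 kcal/mol, eight of ten from +2.0 kcal/mol to +3.1 kcal/mol; this step, one of those counted, lies inside that span. Given a further step of the class, the estimate of the reaction energy at ωB97M-V/def2-TZVP is the value at M06-2X/def2-TZVP plus 2.5 kcal/mol, allowing 0.6 kcal/mol (how far the span above reaches from its median); the margin is on the shift between the two levels alone, not on how accurate either level is. On this step: -6.1 kcal/mol plus 2.5 kcal/mol gives -3.6 kcal/mol; at ωB97M-V/def2-TZVP the calculation gives -3.4 kcal/mol; 0.2 kcal/mol apart, inside the margin.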